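The forecaster had the two drawn structures, the bonds that change, and the method and medium to be used. It had no geometry, no energy and no charge from any calculation. The starting material is `CC(C)=NNC(C)O`, and the labelled form `C[C:3](C)=[N:1][NH:6][CH:5](O)[CH3:7]` shows where the action lies. C3 carries two methyl groups and is doubly bonded to N1. N1 is joined to N6, which bears a hydrogen. N6 is joined to C5, and C5 carries a hydroxyl group, a hydrogen and the methyl carbon C7. In the product `C[C:3](C)(/[N:1]=[NH+:6]\[CH-:5]O)[CH3:7]` that methyl group has moved. C5-C7 breaks and C7-C3 forms, so C3 ends with three methyl groups. The double bond is now drawn between N1 and N6, with a formal positive charge on N6 and a formal negative charge on C5. The reacting atoms C7, C5, N6, N1 and C3 make up a ring of five atoms at the transition state.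

From this the forecaster reasoned that a methyl group would be a poor group to migrate. It argued that the methyl carbon could bond only weakly to both ends at once, so the price of stretching both partial bonds should be high. The forecaster judged the product to be costly as well, with separated charges that a hydroxyl group on the negative carbon would do nothing much to steady. It expected the new nitrogen-nitrogen double bond to pay back too little for that. The product should then lie high above the starting material, and the forecaster concluded that the transition state would look like the product. One would therefore expect a late transition state, with the bond to C3 already drawn in and the bond to C5 stretched out. The forecaster thought the barrier would be extremely high.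

Now to the optimised saddle point, beginning with the two carbon-carbon distances. The old bond starts as an ordinary single bond, with C5-C7 measuring 1.53 Å at the reactant end of the path. At the saddle point the calculation finds C5-C7 measuring 2.50 Å at the transition state. On this distance, the forecast of 2.25 Å for C5-C7 was 0.25 Å too short. The new bond ends with C7-C3 measuring 1.54 Å at the product end of the path. In the saddle point structure it appears as C7-C3 measuring 2.27 Å at the transition state. The forecast of 2.05 Å for C7-C3 was 0.22 Å too short.

Distances are one way of asking how far each bond has come; bond orders are another. A word on definitions: the charges are IAO charges and the bond orders are of Wiberg's kind, in the IAO basis, at B3LYP-D3(BJ)/def2-SVP. The methyl carbon keeps a C5-C7 bond order of 0.28 at the transition state and has built up a C7-C3 bond order of 0.40. Put as progress, C5-C7 stands at 73% of its change in bond order, while C7-C3 stands at 41% of its change in bond order. The two bonds flanking the nitrogens show a C5-N6 bond order of 1.40 and a C3-N1 bond order of 1.48. The migrating carbon itself carries -0.42 e on C7 at the reactant end of the path and -0.62 e on C7 at the transition state. For the pair of carbon-carbon bonds, on average the two forming and breaking bonds stand at 57% of their change in bond order. Regarding where the saddle point sits along the path, the blind forecast that the transition state would be late does not hold: the transition state is central.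

That leaves the energies, and the convention comes with them: what follows is electronic energy at ωB97M-V/def2-TZVP on geometries from B3LYP-D3(BJ)/def2-SVP in the gas phase wherever nothing else is named, with each barrier counted from the minimum at the reactant end of the path. The product end of the path is reached with a 35.5 kcal/mol reaction energy in electronic energy between the minima at the two ends of the path at ωB97M-V/def2-TZVP//B3LYP-D3(BJ)/def2-SVP in the gas phase. For the methyl shift itself the computed climb is an 87.6 kcal/mol barrier in electronic energy above the minimum at the reactant end of the path at ωB97M-V/def2-TZVP//B3LYP-D3(BJ)/def2-SVP in the gas phase. Against that figure, the blind forecast of 68.0 kcal/mol for the barrier in electronic energy above the minimum at the reactant end of the path at ωB97M-V/def2-TZVP//B3LYP-D3(BJ)/def2-SVP in the gas phase was 19.6 kcal/mol too low.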